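What groups sit on and next to the reacting atoms in `CCC[CH2:6][CH2:1][N+:4](C)(C)[CH2-:7]>>C[N:4](C)[CH3:7].CCC[CH:6]=[CH2:1]`? N4 bears a formal positive charge and two methyl groups, C7 beside it bears a formal negative charge, and C6 bears a propyl chain. The step drawn here, read from left to right, is an alpha',beta elimination of a free ammonium ylide over five centres, the ylide carbon taking the beta hydrogen, giving an alkene and a tertiary amine.

Now take the molecules one side at a time. On the left you have a single molecule, `[CH2-:7][N+:4](C)(C)[CH2:1][CH2:6]CCC`, with a pentyl chain joined through C1 to N4; its two formal charges leave it neutral overall. And on the right? Two molecules stand there: the tertiary amine `C[N:4](C)[CH3:7]`, which is trimethylamine, and the alkene `[CH2:1]=[CH:6]CCC`, five carbons long with its double bond at the chain end. Neither carries a formal charge. Which bond is new? H6-C7 forms, so C7 becomes the third methyl group on N4. Which bonds are gone? H6-C6 breaks, and C1-N4 breaks. C6-C1 rises to a double bond.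

A single level serves throughout, B3LYP-D3(BJ)/def2-SVP in the gas phase, for geometries and harmonic frequencies too; throughout this class one molecule becomes two; for both reaction energies the reactant side's energy is taken off the product side's: a difference between the separate, relaxed molecules of the two sides; free energies are for ideal gases at 298.15 K, each species at 1 atm. For this step the calculation gives a reaction energy of -41.1 kcal/mol in electronic energy and of -55.7 kcal/mol in free energy: its correction is -14.6 kcal/mol. -12.2 kcal/mol is the entropy term by itself: splitting one molecule into two trades vibration for translation and rotation; the remaining -2.4 kcal/mol of the correction comes from zero-point energy and thermal enthalpy. Over all 8,144 computed steps in which one molecule becomes two, whatever their class, none larger than 24 non-hydrogen atoms, around a median of -15.1 kcal/mol, four in five of the corrections lie from -17.1 kcal/mol to -13.3 kcal/mol; a step of an unknown class can go by this: take 15.1 kcal/mol off its electronic reaction energy, give or take 2.0 kcal/mol. That margin comes from the steps counted, most of which lose a small molecule, and does not hold for every class: many steps that split a molecule take off about 18 kcal/mol. Counting this class alone, 34 steps give a median correction of -14.8 kcal/mol, four in five between -15.4 kcal/mol and -14.6 kcal/mol; this step's own correction lies at the upper end of that range. On a further step of the class the estimate of the reaction energy in free energy is its electronic reaction energy less 14.8 kcal/mol, give or take 0.6 kcal/mol, as far as that range reaches from the median; a margin here is on the correction alone, not on the reaction energy's own accuracy. The coarser rule, worked on this step, gives -56.2 kcal/mol where the calculation has -55.7 kcal/mol: 0.5 kcal/mol apart, inside the coarser rule's margin of 2.0 kcal/mol. With the class's median instead, -41.1 kcal/mol less 14.8 kcal/mol makes -55.9 kcal/mol, 0.2 kcal/mol away from the computed -55.7 kcal/mol, inside the class's margin of 0.6 kcal/mol; the nearer estimate is the class's.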